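The two naphthalene frameworks, each with its methoxy and hydroxy group, stay the same on both sides of this step: `[c:3]1([OH:8])c2c(cccc2OC)c[cH:2][c:10]1-[c:1]1[c:5]2c(c(c[cH:9]1)O)c(cc[cH:6]2)OC`

No bond forms or breaks: this is the passage of two joined aromatic rings through a common plane. C10 lies on the ring that carries O8, and C1 lies on the other naphthalene. OrbMol v2 (a neural network potential) supplied energies and coordinates. Of the four atoms beside the axis, C3 bears a hydroxy group, C2 bears a hydrogen, C5 belongs to a fused ring and C9 bears a hydrogen. Going through the plane brings C5 past C2 and C9 past C3.

The forecaster began from the drawing and judged this passage the easier of the available flat forms, since H6 slid past H2 and H9 slid past O8, which kept the peri hydrogen away from the hydroxy group. The reasoning started from a phenylnaphthalene-like core, whose peri contact alone was costly when forced flat, and added a further charge for the hydroxy group on the opposite edge. O8 was taken to give its proton to the neighbouring methoxy oxygen, which pointed that hydrogen away from the axis and left only oxygen lone pairs facing H9, with no hydrogen bond to break during the turn. The distant hydroxy and methoxy pair on the other ring was treated as a spectator. The forecaster also allowed the flat structure to relieve strain by splaying the angles at C10 and C1, stretching the central bond and buckling a little. For the start, the peri hydrogen and the hydroxy group were thought to push the rings well out of plane, though short of a right angle, because some conjugation survived.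

The twist of one ring against the other reads 16° at the saddle, against about 70° at the start and about 70° at the end. The forecast of 70° for the twist at the start met the computed value. At the saddle point the torsion angle C5-C1-C10-C3 comes to 159°. Where C5 passes C2, the nearest approach is H6···H2 at 1.64 Å. On the edge where C9 faces C3, the closest contact at the transition state is H9···O8 at 2.01 Å. The forecaster's stretched bond and splayed angles can be tested directly. At the start C1-C10 is 1.49 Å, at the transition state 1.51 Å, at the end 1.49 Å. The angle C5-C1-C10 is 121° at the start, 126° at the transition state and 121° at the end.

The measure is gas-phase electronic energy, from the starting minimum. On that scale the computation returns a 20.5 kcal/mol barrier. One starting conformer lies behind the barrier. The guess for the barrier, 13.5 kcal/mol, ended up 7.0 kcal/mol too low. The potential approximates ωB97M-V in def2-TZVPD. End minus start comes to 0.1 kcal/mol, and the two count as level. A second flat form, C5 beside C3, was left out.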